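`c1ccc(O[C@H:6]([CH2:4][CH:1]=[CH2:8])[CH:7]=[CH2:5])cc1>>c1ccc(O/[CH:6]=[CH:7]/[CH2:5][CH2:8][CH:1]=[CH2:4])cc1`

`CCO[C@@H:6]([CH2:4][CH:1]=[CH2:8])[CH:7]=[CH2:5]>>CCO/[CH:6]=[CH:7]/[CH2:5][CH2:8][CH:1]=[CH2:4]`

The pair shown is made of two reactions of a single class: from left to right as drawn, a Cope rearrangement each time.

The single change between the two structures lies on C6: the phenoxy member carries a phenoxy group there, the ethoxy member an ethoxy group. On the left-hand side of each reaction stands one open-chain diene, with C8 doubly bonded to C1, C7 doubly bonded to C5, and a chain that runs from C1 through C4 and C6 to C7. On the right-hand side stands one open-chain diene again, now with a chain that runs from C4 through C1, C8, C5 and C7 to C6. In both members the right-hand side has a bond between C8 and C5 that the left-hand side lacks: C8-C5 forms, and C4-C6 breaks. C1-C4 rises to a double bond, and so does C6-C7. C8-C1 drops to a single bond, and so does C7-C5. On both sides the changed group is bonded through its oxygen directly to C6, an atom whose bonds change: on the left-hand side C6 is an end of C4-C6 and of the single bond C6-C7, on the right-hand side an end of the double bond C6-C7.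

Two reaction energies within 1.0 kcal/mol of each other are too close to call; otherwise the more negative one is named as the lower; right-hand side less left-hand side, taken between the reactant and the product, each at its lowest located minimum: that is either member's reaction energy; the four reaction energies are computed at B3LYP-D3(BJ)/def2-SVP for the gas phase; the same structures, optimised at B3LYP-D3(BJ)/def2-SVP, are used for both kinds of energy, and the harmonic frequencies come from that level; zero-point correction means adding, for each molecule, the energy that its harmonic vibrations keep at absolute zero.

In electronic energy the phenoxy member shows a reaction energy of -2.4 kcal/mol, the ethoxy member one of -4.4 kcal/mol; the two differ by 2.0 kcal/mol, with the ethoxy member the lower.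

In the zero-point-corrected energy the reaction energy of the phenoxy member is -2.2 kcal/mol and that of the ethoxy member -3.7 kcal/mol, so that the ethoxy member lies 1.5 kcal/mol lower.

Subtracting the phenoxy member's reaction energy from the ethoxy member's gives the energy of a formal exchange: the ethoxy member's reaction forwards, the phenoxy member's backwards.

The step from electronic energy to the zero-point-corrected energy changes the reaction energy of the phenoxy member by +0.2 kcal/mol and that of the ethoxy member by +0.7 kcal/mol; with its sign, the difference is -2.0 kcal/mol before and -1.5 kcal/mol after the change, 0.5 kcal/mol apart.

From 172 reactions of this class 218 pairs were formed and counted: 0.2 kcal/mol is the median size of a difference's change, 0.4 kcal/mol that of a reaction energy's shift; in eight pairs out of ten the change is 0.4 kcal/mol or less; a lower member is named in electronic energy in 157 pairs; in the zero-point-corrected energy that member stays lower in 149, gives way in none, and the call is too close in 8; this pair is part of that count.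

If the pair is a new one of this class, take the difference in the zero-point-corrected energy to be its value in electronic energy: within 0.4 kcal/mol of that value eight times out of ten; of the 157 ranked pairs the ranking survives in 149; the 0.2 kcal/mol of a difference compares with 0.4 kcal/mol for a reaction energy on its own: at least double; the 0.4 kcal/mol reflects how the differences scatter, not how accurate the harmonic treatment is.

Carried over unchanged, this pair's difference would be off by 0.5 kcal/mol, outside the 0.4 kcal/mol allowed; in electronic energy as in the zero-point-corrected energy, the lower reaction energy belongs to the ethoxy member.

How often such an estimate holds was counted on some computed cases of the class; for further cases it may hold less often.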